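The question: how high is the barrier of the step `N#C/[CH:7]=[CH:3]\[CH:9]=[CH2:1].FC(F)(F)[CH:5]=[O:6]>>N#C[C@H:7]1[CH:3]=[CH:9][CH2:1][O:6][C@H:5]1C(F)(F)F`, and how far does that number differ from level to level?

In `N#C/[CH:7]=[CH:3]\[CH:9]=[CH2:1]` the cyano group sits on C7, a carbon doubly bonded to C3, and C9 carries the methylene end C1 through a second double bond. In `FC(F)(F)[CH:5]=[O:6]` the trifluoromethyl group sits on C5, the carbonyl carbon, and O6 is the carbonyl oxygen. The drawn product `N#C[C@H:7]1[CH:3]=[CH:9][CH2:1][O:6][C@H:5]1C(F)(F)F` holds the cyano and trifluoromethyl groups on neighbouring ring carbons: C7 is joined to C5 and C1 is joined to O6, so a six-membered ring closes through C7, C3, C9, C1, O6 and C5. Two bonds form, C7-C5 and C1-O6. C3-C9 rises to a double bond. C7-C3 drops to a single bond, C9-C1 drops to a single bond and C5-O6 drops to a single bond.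

The saddle point of this step was located at B3LYP-D3(BJ)/def2-SVP, and the minima on both sides were optimised at that level too. At the saddle point the reacting atoms form a ring of six atoms, and its shape is exo. Every other level here is a single point on those geometries.

How high is the barrier at the level of the optimisation, what is the reaction energy, and what do the two further levels give for each? Unless something else is named, an energy here is an electronic energy at B3LYP-D3(BJ)/def2-SVP in the gas phase, and a barrier is counted from the separated molecules. The calculation puts the step at a 20.4 kcal/mol barrier in electronic energy above the separated molecules at B3LYP-D3(BJ)/def2-SVP in the gas phase. For the whole reaction it finds a reaction energy of -26.9 kcal/mol in electronic energy between the separate, relaxed molecules of the two sides at B3LYP-D3(BJ)/def2-SVP in the gas phase.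

Take the two further levels in turn. A single point on those geometries brings a 24.7 kcal/mol barrier in electronic energy above the separated molecules at M06-2X/6-311+G(d,p)//B3LYP-D3(BJ)/def2-SVP in the gas phase. Beside it stands a reaction energy of -29.8 kcal/mol in electronic energy between the separate, relaxed molecules of the two sides at M06-2X/6-311+G(d,p)//B3LYP-D3(BJ)/def2-SVP in the gas phase. Set against B3LYP-D3(BJ)/def2-SVP, M06-2X/6-311+G(d,p)//B3LYP-D3(BJ)/def2-SVP raises the barrier, counted from the separated molecules, by 4.2 kcal/mol, both in electronic energy in the gas phase. The remaining level brings a 26.6 kcal/mol barrier in electronic energy above the separated molecules at ωB97M-V/def2-TZVP//B3LYP-D3(BJ)/def2-SVP in the gas phase. For the whole reaction the calculation has a reaction energy of -28.5 kcal/mol in electronic energy between the separate, relaxed molecules of the two sides at ωB97M-V/def2-TZVP//B3LYP-D3(BJ)/def2-SVP in the gas phase. Set against B3LYP-D3(BJ)/def2-SVP, ωB97M-V/def2-TZVP//B3LYP-D3(BJ)/def2-SVP raises the barrier, counted from the separated molecules, by 6.1 kcal/mol, both in electronic energy in the gas phase.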